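`F/[CH:5]=[CH:1]/[CH:6]=[CH2:3].COC(=O)[C:2](Br)=[CH2:7]`

Six carbons carry all the bond changes, and at the saddle point they close a ring of six atoms: C3, C6, C1 and C5 from the diene `F/[CH:5]=[CH:1]/[CH:6]=[CH2:3]`, C2 and C7 from the alkene `COC(=O)[C:2](Br)=[CH2:7]`. The whole step is `F/[CH:5]=[CH:1]/[CH:6]=[CH2:3].COC(=O)[C:2](Br)=[CH2:7]>>COC(=O)[C@@:2]1(Br)[CH2:3][CH:6]=[CH:1][C@H:5](F)[CH2:7]1`.

Reading the drawn structures: C5 bears the fluorine, C3 is the methylene end of the diene. C2 bears both the bromine and the ester group, C7 is the methylene end of the alkene. C3-C2 forms and C5-C7 forms. C3-C6 drops to a single bond, C1-C5 drops to a single bond, C2-C7 drops to a single bond. C6-C1 rises to a double bond. The product `COC(=O)[C@@]1(Br)CC=C[C@H](F)C1` is a cyclohexene, with bromine and ester on one ring carbon and fluorine on another. The transition state is exo, with the diene s-cis.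

Note to self on how the energies were made: the saddle point and the minima on both sides were optimised at B3LYP-D3(BJ)/def2-SVP, and every other level is a single point on those geometries. Convention for what comes next: unless something else is named, an energy here is an electronic energy at B3LYP-D3(BJ)/def2-SVP in the gas phase, and a barrier is counted from the separated molecules.

How high is the climb at the geometry's own level? The calculation finds an 11.0 kcal/mol barrier in electronic energy above the separated molecules at B3LYP-D3(BJ)/def2-SVP in the gas phase. What does the step release? The same level has a -49.0 kcal/mol reaction energy in electronic energy between the separate, relaxed molecules of the two sides at B3LYP-D3(BJ)/def2-SVP in the gas phase.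

What do the other levels make of this one saddle point? I take them by name, starting with the level that differs in name from the geometry's own only by the missing correction label. There the single points come out as a 21.3 kcal/mol barrier in electronic energy above the separated molecules at B3LYP/def2-SVP//B3LYP-D3(BJ)/def2-SVP in the gas phase. For the shift, going from B3LYP-D3(BJ)/def2-SVP to B3LYP/def2-SVP//B3LYP-D3(BJ)/def2-SVP, in electronic energy in the gas phase, raises the barrier, counted from the separated molecules, by 10.3 kcal/mol. The reaction energy beside it is a -39.6 kcal/mol reaction energy in electronic energy between the separate, relaxed molecules of the two sides at B3LYP/def2-SVP//B3LYP-D3(BJ)/def2-SVP in the gas phase.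

Next the level with another functional name and the same basis set name. Computed here is a 9.3 kcal/mol barrier in electronic energy above the separated molecules at PBE0-D3(BJ)/def2-SVP//B3LYP-D3(BJ)/def2-SVP in the gas phase. Against the geometry's own level, going from B3LYP-D3(BJ)/def2-SVP to PBE0-D3(BJ)/def2-SVP//B3LYP-D3(BJ)/def2-SVP, in electronic energy in the gas phase, lowers the barrier, counted from the separated molecules, by 1.7 kcal/mol.

Then the third functional name, which comes with two basis sets. With one of them the single points yield a 13.3 kcal/mol barrier in electronic energy above the separated molecules at M06-2X/6-31G(d)//B3LYP-D3(BJ)/def2-SVP in the gas phase, and going from B3LYP-D3(BJ)/def2-SVP to M06-2X/6-31G(d)//B3LYP-D3(BJ)/def2-SVP, in electronic energy in the gas phase, raises the barrier, counted from the separated molecules, by 2.3 kcal/mol. With the other, the result is a 16.7 kcal/mol barrier in electronic energy above the separated molecules at M06-2X/def2-TZVP//B3LYP-D3(BJ)/def2-SVP in the gas phase. As for its shift, going from B3LYP-D3(BJ)/def2-SVP to M06-2X/def2-TZVP//B3LYP-D3(BJ)/def2-SVP, in electronic energy in the gas phase, raises the barrier, counted from the separated molecules, by 5.7 kcal/mol.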